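Notes for later. The forecaster could see the structures, the bonds that change, the level and the medium, and it saw no number of the calculation. The reaction as drawn: `c12cccc(c2cccc1)NC(NCCn1c2[n:3]c[nH]c(c2nn1)=O)=S.[Cl:5][CH2:2]C(=O)NC>>O=C([CH2:2][n+:3]1c2n(nnc2c([nH]c1)=O)CCNC(Nc1cccc2c1cccc2)=S)NC.[Cl-:5]`

What happens here is a substitution of halide by a pyridine-type nitrogen.

Reading the drawing: N3 is a ring nitrogen of the six-membered ring and carries no hydrogen. C2 is the methylene carbon of the chloroacetamide, bonded to Cl5 and to the amide carbonyl carbon. Both reactants are neutral as drawn, and the products are a ring cation and chloride. N3-C2 forms and C2-Cl5 breaks.

Now the forecast. The forecaster reasoned that two neutral partners giving a cation and an anion should make the step costly. The forecaster judged N3 a poor nucleophile because the carbonyl group and the fused triazole should hold its lone pair tightly. That should raise the barrier. Two things were expected to offset this. The forecaster thought the amide carbonyl next to C2 should activate that carbon and that an unhindered primary carbon should be easy to reach. It reasoned that hydrogens on the thiourea and the amide might reach the departing chloride and pay back part of the cost of separating charge. The forecaster concluded that the barrier should stay below that of an unassisted reaction of this charge type. The forecaster expected the carbon-chlorine bond to be well stretched at the saddle point and the forming N3-C2 bond to be substantially formed.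

Now the numbers. The origin of both geometries and energies is a neural network potential named OrbMol v2. Counting starts at the complex of the two partners, with gas-phase free energy (low modes treated after Grimme, at 298 K and 1 atm), unless noted.

Height of the step. The calculation shows a barrier that comes to 39.6 kcal/mol. The blind guess of 30.0 kcal/mol for the barrier was 9.6 kcal/mol too low. A single initial conformer lies behind the barrier.

Now the two bonds. GFN2-xTB supplied charges and Wiberg bond orders.

Take the breaking bond, C2-Cl5. The optimised reactant side has C2-Cl5 at 1.79 Å at the path's reactant end. The saddle-point structure carries a C2-Cl5 bond order of 0.47 in the transition structure, with C2-Cl5 at 2.38 Å in the transition structure. The forecast of 2.38 Å for C2-Cl5 turned out right to the printed digit.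

Then the forming bond, N3-C2. The computed product side has N3-C2 of length 1.46 Å in the path's last minimum. The same bond shows an N3-C2 bond order of 0.38 in the transition state, with N3-C2 measuring 1.98 Å at the saddle. The forecast of 1.95 Å for N3-C2 was 0.03 Å too short. The potential stands in for ωB97M-V with def2-TZVPD.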